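Bonds to make and break in `CC(C)/[CH:2]=[S+:7]/[O-:1].C[C:6](C(F)(F)F)=[CH2:9]>>CC(C)[C@H:2]1[S:7][O:1][CH2:9][C@@:6]1(C)C(F)(F)F`: C2-C6 forms, O1-C9 forms, C2-S7 drops to a single bond and C6-C9 drops to a single bond. S7-O1 is drawn single on both sides of the arrow. As drawn, nothing comes apart outright: both double bonds survive as single bonds, and the two new bonds join the partners at both ends.

Now the partners, one at a time. The sulfur partner is `CC(C)/[CH:2]=[S+:7]/[O-:1]`. C2 carries an isopropyl group and one hydrogen and is double-bonded to S7, and S7 in turn carries O1. The formal plus sits on S7, the formal minus on O1, and the molecule as a whole is neutral. The alkene is `[CH2:9]=[C:6](C)C(F)(F)F`. Its C9 is a plain methylene end, and its C6 carries a methyl group and a trifluoromethyl group, with no hydrogen on it.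

Which end goes where? As drawn, C2 bonds to C6, the carbon with the two substituents, and O1 bonds to C9, the methylene end.

The product is `CC(C)[C@H:2]1[S:7][O:1][CH2:9][C@@:6]1(C)C(F)(F)F`. Walk round its ring: C2, S7, O1, C9, C6 and back to C2, five atoms, with sulfur and oxygen neighbours. C2 still has its isopropyl group and its hydrogen. C6 is now a quaternary carbon bearing the methyl group, the trifluoromethyl group, C2 and C9. C9 still has two hydrogens. Both formal charges are gone from the drawing, and S7 now has just two neighbours, C2 and O1. C2 and C6 are both stereocentres as drawn.

The transition state is exo, and at the saddle point the reacting atoms form a ring of five atoms. Endo and exo go by the alkene's methyl group here, and not by its trifluoromethyl group.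

No structure was relaxed in a solvent: each number there rests on single points at the gas-phase geometries and is set against the gas phase; energies are electronic, at B3LYP-D3(BJ)/def2-SVP, the barrier counted from the complex of the two partners; 0.5 kcal/mol or less counts as about the same.

The calculation gives this step a barrier of 16.5 kcal/mol in the gas phase.

With the conductor-like model, acetonitrile raises the barrier by 1.2 kcal/mol; toluene raises it by 0.6 kcal/mol.

With SMD, acetonitrile raises the barrier by 0.4 kcal/mol; toluene raises it by 0.3 kcal/mol: both count as about the same as in the gas phase.

For acetonitrile SMD leaves the barrier 0.8 kcal/mol below the conductor-like model's, the larger of the two gaps between the models.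

Charges are IAO charges.

The labelled atoms are O1, S7 and C2 of the sulfur partner and C6 and C9 of the alkene, and at them C2-C6 forms, O1-C9 forms, C2-S7 drops to a single bond and C6-C9 drops to a single bond.

Signs aside, the labelled atoms bear 0.50 e less charge at the transition state than at the reactant end of the path.

Take 100 steps computed alike whose labelled atoms bear over 0.10 e less charge, signs aside, at the transition state: acetonitrile in the conductor-like model lowers the barrier in 31 of them, leaves it about the same in 36 and raises it in 33; this step is among the 33 with the higher barrier; in SMD acetonitrile leaves this step's barrier about the same. The def2-SVP basis is too small for the bonds of oxidised sulfur. With the geometries unchanged, a better level, ωB97M-V/def2-TZVP, gives this step a gas-phase barrier of 25.3 kcal/mol.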